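How high is the barrier for this step? We start at the drawing: `[CoH:5]<-1(<-[CH:1](C/N=C2/N(NC(=O)c3ccncc3)C(=O)C(=O)S2)=[CH2:6]1)(<-[P:4](C)(C)C)(<-[C-]#[O+])<-[C-:3]#[O+]>>[Co:5]([CH2:6][CH2:1]C/N=C1/N(C(=O)C(=O)S1)NC(=O)c1ccncc1)(<-[P:4](C)(C)C)(<-[C-]#[O+])<-[C-:3]#[O+]`

What happens here is an insertion of an alkene into a cobalt-hydrogen bond that gives the linear alkyl. In the starting complex Co5 bears trimethylphosphine and two carbon monoxide ligands. Co5 also carries hydride H5 and the terminal alkene C1-C6, held side-on. The chain on C1 ends in a thiazolidinedione ring with an exocyclic imine, and its ring nitrogen carries an isonicotinoyl hydrazide group. OrbMol v2 (a neural network potential) supplied energies and geometries; OrbMol v2 aims to copy ωB97M-V/def2-TZVPD, and a small network taught at this level on similar steps corrected geometries and energies alike. The alkene starts lined up with the bond from Co5 to H5. On Co5, P4 starts beside H5, and at the end it still stands beside H5. We sketch the product beside it, with the alkyl chain on Co5 through C6. C1-H5 forms while Co5-H5 and Co5-C1 turn into an agostic contact. At the end H5 and C1 are held by Co5 in an agostic contact that is not drawn.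

The forecaster was given the drawing, the kind of step, the method and a note on the starting form, and no number. The forecaster noted that the metal began saturated, and it reasoned that the alkene needed little reorganisation before H5 migrated. It judged that the electron-rich phosphine P4 pushed density into the alkene and made the hydride somewhat more hydridic, while the carbonyl ligands competed for that density and kept the alkene only moderately held, and from these together it expected a modest barrier. It reasoned that H5 had to reach the substituted carbon C1, whose chain added slight hindrance, while the metal slid onto the unhindered terminal carbon C6, and it judged that the small methyl groups of P4 cost little. It expected a slightly downhill step, reasoning that the new bond from H5 to C1 and a metal-alkyl bond replaced the metal-hydride bond and the side-on hold, and that a hydrogen on the carbon β to the metal partly filled the vacant site. It treated the heterocyclic part as a remote spectator. At the transition state it expected the metal-hydride bond to be stretched only a little beyond its usual length and the forming contact to remain long, in a fairly early geometry.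

Now we put the calculation on the board. Gas-phase electronic energy is meant, counted from the starting minimum. It gives us a barrier of 2.8 kcal/mol. One initial conformer underlies the barrier. The forecast of 9.0 kcal/mol for the barrier lay 6.2 kcal/mol too high.

How far downhill does the step run? Counted from the start, the final form is 4.8 kcal/mol lower, and we read a barrier that comes to 7.6 kcal/mol for the way back. For the end minus the start the forecast came to -3.0 kcal/mol, 1.8 kcal/mol too high. One barrier of the step, forward or back, is near the method's error. Zero-point energy is left out of the electronic energies, and a hydrogen moves in this step.

How far has the hydrogen travelled at the top? At the top C1-H5 is 1.64 Å, at the finish 1.16 Å. The guess for C1-H5 at the transition state, 1.70 Å, turned out 0.06 Å too long. What happens to the bond from the metal to the hydride? Co5-H5 is 1.48 Å at the outset, 1.51 Å at the top and 1.77 Å at the finish. For Co5-H5 at the saddle point the guess was 1.55 Å, 0.04 Å too long. How does the substituted alkene carbon stay on the metal? Co5-C1 goes from 2.24 Å at the outset to 2.14 Å at the top and to 2.22 Å at the finish. Now we turn to the terminal carbon and to the alkene itself. At the top Co5-C6 is 2.07 Å, at the finish 1.94 Å. C1-C6 is 1.36 Å at the outset, 1.40 Å at the top and 1.50 Å at the finish. We add the angles to the sketch. The angle C6-Co5-H5 measures 88° at the top, and the angle Co5-H5-C1 is 86° at the top. We also follow one carbonyl ligand. At the top Co5-C3 stands at 1.76 Å; it is 1.78 Å at the outset and 1.75 Å at the finish.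

The complex was computed as a singlet throughout. Forms with the ligands rearranged were not computed. No other reactive group of the molecule was examined. Just this step of the cycle was calculated. The calculation did not choose which carbon ends on cobalt; the drawing set it.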